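`N#C[CH2:7]/[CH:9]=[CH:1]\[CH:6]=[CH2:5]`

H7-C5 has to be made and H7-C7 has to be broken in the step `N#C[CH2:7]/[CH:9]=[CH:1]\[CH:6]=[CH2:5]>>N#C/[CH:7]=[CH:9]/[CH:1]=[CH:6]\[CH3:5]`. One bond forms and one breaks, and both belong to the same hydrogen: H7 leaves C7 and arrives on C5.

Does the step need a partner? None is drawn. There is one reactant and one product, both open chains, so H7 travels within a single molecule.

Where does H7 start, and where does it land? C7 carries the cyano group, H7 and a second hydrogen, and it is joined to C9. C9 is double-bonded to C1, C1 is singly bonded to C6, and C6 is double-bonded to the methylene carbon C5. As drawn, C7 and C6 stand cis across the C9-C1 double bond. Three carbons, C9, C1 and C6, lie between the carbon that gives up H7 and the carbon that takes it.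

What becomes of the two double bonds? With H7 gone, C7 has one bond too few, so C7-C9 rises to a double bond. C9-C1 drops to a single bond, C1-C6 rises to a double bond, and C6-C5 drops to a single bond. The chain still holds two carbon-carbon double bonds, each moved along by one position, and the triple bond of the cyano group is drawn alike on both sides.

What does the product look like? C5 has become a methyl carbon, and C7 is now a double-bond carbon bearing the cyano group and one hydrogen. As drawn, the cyano group and C1 stand trans across the C7-C9 double bond, and C9 and C5 stand cis across the C1-C6 double bond. The cyano group, attached to a saturated carbon in the reactant, is now bonded directly to the diene that runs from C7 to C6.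

Energies are electronic, at B3LYP-D3(BJ)/def2-SVP; the barrier is counted from the minimum at the reactant end of the path; each number in a solvent rests on single points at the gas-phase geometries and is set against the gas phase; 0.5 kcal/mol or less counts as about the same. In the calculation, the passage of H7 from C7 to C5 has a barrier of 28.5 kcal/mol in the gas phase.

The conductor-like model lowers the barrier by 0.1 kcal/mol in acetonitrile and leaves it unchanged to the tenth of a kcal/mol in toluene: both count as about the same as in the gas phase. SMD lowers the barrier by 0.2 kcal/mol in acetonitrile and lowers it by 0.3 kcal/mol in toluene: both count as about the same as in the gas phase. For each solvent the two continuum models, the conductor-like one and SMD, give barriers within 0.5 kcal/mol of each other.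

Charges are IAO charges. The named atoms are the hydrogen H7 and the five chain carbons C7, C9, C1, C6 and C5, and the bonds that change at them are H7-C5, H7-C7, C7-C9, C9-C1, C1-C6 and C6-C5. At the transition state the named atoms bear about as much charge, signs aside, as at the reactant end of the path. Take 100 steps computed alike whose named atoms bear about as much charge, signs aside, at the transition state: acetonitrile in the conductor-like model lowers the barrier in 51 of them, leaves it about the same in 33 and raises it in 16; this step is among the 33 with about the same barrier; in SMD acetonitrile leaves this step's barrier about the same.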